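Let us put the step on the board: `C1c2c(cccc2OCCCOc2cc(C)c(Cl)c(c2)C)[C@@H](NC[C:1]#[CH:3])C1.c1cc(ccc1[N:7]=[N+:9]=[N-:6])OC>>Cc1cc(OCCCOc2c3c([C@H](CC3)NC[c:1]3[cH:3][n:6][n:9][n:7]3-c3ccc(cc3)OC)ccc2)cc(C)c1Cl`. We read the groups before anything else. In the substrate, C3 is the terminal alkyne carbon and carries a hydrogen. Its neighbour in the triple bond, C1, carries a methylene group, and that methylene is joined to a secondary amine. The amine nitrogen sits on a fused ring system, and the ether chain with the chlorinated aryl ring hangs from that system, several bonds away from C1. In the anisyl azide, N7 carries the methoxyphenyl ring, N9 is the central nitrogen with the formal positive charge, and N6 is the terminal nitrogen with the formal negative charge.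

This is a cycloaddition of an azide to a terminal alkyne that gives the 1,5-triazole. Reading across the arrow, C3-N6 forms and C1-N7 forms. In the product, the nitrogen with the aryl ring is bonded to the carbon with the methylene group. The product holds a five-membered triazole ring. OrbMol v2 (a neural network potential) supplied structures and energies. The potential aims to copy ωB97M-V with def2-TZVPD. Energies and geometries both include a correction from a small network trained on like steps at the potential's target DFT level.

Which of the new bonds is the shorter at the transition state, and which partner gives up electrons there? For the new bonds, C3-N6 in the transition state, 2.09 Å, is shorter than C1-N7, 2.16 Å. Set beside that picture stand C3-N6 at 1.36 Å at the product end of the path and C1-N7 at 1.36 Å at the path's product end.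

To ask how far each bond has changed, we need a yardstick: GFN2-xTB provided both the charges and the Wiberg bond orders. The transition state has a C3-N6 bond order of 0.30 in the transition state and a C1-N7 bond order of 0.23. What of the bonds that the reactants bring along? Between the alkyne carbons we find a C3-C1 bond order of 2.56 in the transition structure. Along the azide we find an N7-N9 bond order of 1.44 beside an N9-N6 bond order of 2.05.

Now, which partner gives electrons to the other? The substrate has given up electron density at the saddle point, and the anisyl azide has taken up electron density at the saddle point.

We turn to the energies. Gas-phase electronic energy is meant, measured from the partners' complex. How high is the climb? This step has a 24.0 kcal/mol barrier. And where does it finish? The step comes out with a -65.6 kcal/mol reaction energy, between the two end minima. The start is one located arrangement of the partners, in one conformer, which need not be the lowest.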